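On seeing `c12[c:4]([CH:8]OC2)cccc1C(=O)c1ccccc1.N#C[CH:3]=[CH2:1]>>c1cc(ccc1)C(=O)c1ccc[c:4]2[C@H:8]([CH2:1][CH:3]C#N)OCc21`, the forecaster thought of an unpaired electron on the ring carbon C8, which would attack the terminal carbon C1 and move the spin onto C3.

The change drawn is an attack of a carbon radical on an alkene that bears an acceptor group.

What can be read from the drawing alone? C8 is bonded to the ring oxygen and to the arene carbon C4, the cyano group stands on C3, and C8-C1 forms. C1-C3 drops to a single bond. The drawing gives neither an energy nor a length, and those are what have to be known.

How willing is the radical to react? The forecaster reasoned that delocalisation into the fused arene and lone-pair donation from the ring oxygen would stabilise it and make it less reactive. What pulls against this? It argued that charge transfer from an electron-rich radical to an electron-poor alkene should stabilise the transition state. The forecaster judged the benzoyl group too distant from C8 to weaken this effect much.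

Does the choice of zero matter? The forecaster reasoned that stacking and dipole contacts would bind the two partners. Part of that attraction should be lost at the transition state, and this loss was expected to add to the barrier.

And the forming bond? The forecaster reasoned that a stabilised radical should give a transition state that is not very early. It expected a long forming bond, slightly shorter than for a very reactive alkyl radical.

Each of these claims needs a number to test it. For those numbers, the measure is gas-phase electronic energy, from the partners' complex.

A neural network potential named OrbMol v2 gave both geometries and energies.

How high is the barrier? The computation yields a 6.8 kcal/mol barrier. The blind forecast of 10.5 kcal/mol for the barrier proved 3.7 kcal/mol too high. The barrier counts from a single conformer and arrangement of the partners, and a lower one is not ruled out.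

What energy does the whole step involve? Next comes a reaction energy that comes to -14.0 kcal/mol between the two end minima.

What do the bonds look like in the three structures? The alkene carbons show a C1-C3 length of 1.33 Å at the path's reactant end, then a C1-C3 distance of 1.37 Å in the transition structure and a C1-C3 distance of 1.49 Å at the product end of the path. On the ring side, the computed geometries have a C4-C8 distance of 1.40 Å at the path's start, then a C4-C8 distance of 1.44 Å at the saddle and a C4-C8 distance of 1.50 Å in the path's last minimum.

That leaves the new bond itself. The optimised structures give C8-C1 at 1.55 Å at the product end of the path and a C8-C1 distance of 2.18 Å at the transition state. The forecast of 2.28 Å for C8-C1 ended up 0.10 Å too long. The potential was built to copy ωB97M-V/def2-TZVPD.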